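The bonds to be made and broken, named by their atom labels, can all be read from the reaction as drawn: `[CH3:7][OH:5].Clc1cccc(C[CH:8]=[O:6])c1>>[CH2:7]=[O:5].Clc1cccc(C[CH2:8][OH:6])c1`. As drawn, from left to right, this step is an uncatalysed transfer of two hydrogens from an alcohol to a carbonyl group.

What do you have on the left? One molecule is methanol, `[CH3:7][OH:5]`. Its carbon, C7, bears three hydrogens, one of them H7, and is joined to O5, which bears H5. The other molecule is an aldehyde, `[O:6]=[CH:8]Cc1cccc(Cl)c1`. Its carbonyl carbon, C8, is double-bonded to O6 and bears one hydrogen and a methylene group. That methylene group is joined to a benzene ring, and a chlorine stands on the ring, meta to it. Neither the ring nor the chlorine has a bond that changes in this step.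

Which bonds break? H7-C7 breaks, and O5-H5 breaks. Methanol gives up two hydrogens, one from its carbon and one from its oxygen. Which bonds form? H7-C8 forms, and H5-O6 forms. Look at where each hydrogen goes: the hydrogen taken from carbon is bonded to carbon again, and the hydrogen taken from oxygen is bonded to oxygen again. What happens to the two carbon-oxygen bonds? C7-O5 rises to a double bond, and C8-O6 drops to a single bond.

And what is new on the right? You now have formaldehyde, `[CH2:7]=[O:5]`, where C7 bears two hydrogens, and the alcohol `[OH:6][CH2:8]Cc1cccc(Cl)c1`, where C8 bears two hydrogens and O6 bears the former H5.

In this class two molecules meet at the saddle point; level, geometries and harmonic frequencies: B3LYP-D3(BJ)/def2-SVP; ideal gases, 298.15 K, 1 atm each; barriers count from the separated molecules. Added here are the changes in zero-point energy and thermal enthalpy and the entropy term, which is minus the temperature times the change in entropy. 19.6 kcal/mol in electronic energy, 30.3 kcal/mol in free energy: a correction of +10.7 kcal/mol. By itself the entropy term is +14.1 kcal/mol: two molecules that moved freely are one unit at the saddle point, and that motion is now vibration. 91 reactions counted for the class: a median correction of +9.7 kcal/mol, four in five between +8.9 kcal/mol and +10.4 kcal/mol; here it lies over that range. What to try on a further reaction of the class: add 9.7 kcal/mol, allow a margin of 0.8 kcal/mol; at least four cases in five stayed inside that. For this reaction the sum is 29.3 kcal/mol, the computed barrier 30.3 kcal/mol: a gap of 1.0 kcal/mol, outside the margin.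

How often such an estimate holds was counted on some computed cases of the class; for further cases it may hold less often.

With the geometries unchanged, a better level, ωB97M-V/def2-TZVP, gives this step an electronic barrier of 29.5 kcal/mol.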